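`CC(=O)/[CH:8]=[CH:4]/[CH2:2][N:9]=[N+:3]=[N-:1]`

An acetyl group sits on C8 and an azide group on C2 in the step as drawn, `CC(=O)/[CH:8]=[CH:4]/[CH2:2][N:9]=[N+:3]=[N-:1]>>CC(=O)[C@@H:8]([CH:4]=[CH2:2])[N:1]=[N+:3]=[N-:9]`.

As drawn, from left to right, this step is a [3,3]-sigmatropic shift of an allylic azide (Winstein rearrangement).

What is the molecule on the left? The structure `CC(=O)/[CH:8]=[CH:4]/[CH2:2][N:9]=[N+:3]=[N-:1]` is an open-chain ketone. Its acetyl group carries the double bond C4-C8, and C2, a methylene carbon, holds the azide through N9, with N1 at the outer end of the azide.

What is the molecule on the right? The structure `[CH2:2]=[CH:4][C@@H:8]([N:1]=[N+:3]=[N-:9])C(C)=O` is an isomer of it, again a ketone. The azide now stands on C8, attached through N1, with N9 at its outer end. C4 and C2 make up a vinyl group on C8, with C2 as its methylene end. C8 is a stereocentre in this molecule, drawn in one configuration.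

Which bonds are new and which are gone? N1-C8 forms, and N9-C2 breaks. C2-C4 rises to a double bond, and C4-C8 drops to a single bond.

Both reaction energies are differences between the reactant and the product, each at its lowest located minimum, product side less reactant side; a single level serves throughout, B3LYP-D3(BJ)/def2-SVP in the gas phase, for geometries and harmonic frequencies too; the class is one in which one molecule becomes another.

The electronic reaction energy of this step, 4.2 kcal/mol, becomes 3.9 kcal/mol with zero-point energy: the correction amounts to -0.3 kcal/mol.

Every vibration keeps some energy even at absolute zero, its zero-point energy; no molecule is gained or lost here, so the correction reflects stiffer or softer vibrations, not more or fewer of them.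

Over all 14,077 computed steps in which one molecule becomes another, whatever their class, none larger than 26 non-hydrogen atoms, 0.0 kcal/mol is the median correction, and from -0.9 kcal/mol to +1.8 kcal/mol lie four in five; so a step of no known class is estimated by its electronic reaction energy unchanged, with 1.8 kcal/mol as the margin.

Counting this class alone, 108 steps give a median correction of -0.5 kcal/mol, four in five between -0.9 kcal/mol and -0.3 kcal/mol; the step told here stands at the upper end of that range.

The class's rule gives a further step's reaction energy with zero-point energy as its electronic reaction energy less 0.5 kcal/mol, give or take 0.4 kcal/mol, as far as that range reaches from the median; a margin here is on the correction alone, not on the reaction energy's own accuracy.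

On this step the coarser rule adds nothing: 4.2 kcal/mol against 3.9 kcal/mol computed, 0.3 kcal/mol apart, inside the coarser rule's margin of 1.8 kcal/mol.

With the class known, 4.2 kcal/mol less 0.5 kcal/mol comes to 3.7 kcal/mol, which leaves 0.2 kcal/mol to the computed 3.9 kcal/mol, inside the class's margin of 0.4 kcal/mol; of the two the class's rule lands nearer.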